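Which bonds have to be made and broken in `[CH:1]#[N+:3][O-:4].CC(C)N(C)[C:2]#[N:9]>>CC(C)N(C)[c:2]1[o:4][n:3][cH:1][n:9]1`, and what barrier does the calculation give for that step? As drawn, from left to right, this step is a 1,3-dipolar cycloaddition of a nitrile oxide to a nitrile. Two bonds have to be made, C1-N9 and O4-C2, and none is broken outright. C1-N9 joins the carbon of the nitrile oxide to the nitrogen of the nitrile, and O4-C2 joins the oxygen of the nitrile oxide to the carbon of the nitrile. In the nitrile oxide `[CH:1]#[N+:3][O-:4]`, C1 carries one hydrogen beside its triple bond to N3, N3 carries the formal positive charge, and O4, singly bonded to N3, carries the formal negative charge. In the nitrile `CC(C)N(C)[C:2]#[N:9]`, C2 is triple-bonded to N9, and its one substituent is an amino nitrogen that bears a methyl group and an isopropyl group. That amino nitrogen has no label, and none of its bonds changes in this step. N9 is a terminal atom with no substituent. The nitrile oxide brings the three-atom chain C1, N3, O4, and the nitrile brings the two-atom unit C2, N9. The four atoms that enter the new bonds are the two ends of the chain and the two ends of the unit, and N3, in the middle of the chain, enters none. C1-N3 and N9-C2, drawn triple in the reactants, drop to double bonds in a Kekulé form of the product. N3-O4 is drawn single on both sides. New in the product is a five-membered ring, closed by C1-N9 and O4-C2, with no formal charge on any atom. C1 keeps its hydrogen, and C2 keeps the amino group. Gas phase, electronic energies, barriers from the separated molecules; the geometries come from B3LYP-D3(BJ)/def2-SVP. This step's barrier reads 16.8 kcal/mol at M06-2X/def2-TZVP and 14.8 kcal/mol at ωB97M-V/def2-TZVP, a move by -2.0 kcal/mol. The class's own record, 56 steps computed alike: a median move of -2.9 kcal/mol, eight of ten from -3.3 kcal/mol to -2.1 kcal/mol: this step lies over the upper end of that span. A next step of this class computed alike: its barrier at M06-2X/def2-TZVP plus the class's median, give or take 0.8 kcal/mol, is what to expect at ωB97M-V/def2-TZVP: it held in eight of ten or more of these steps. On this step itself 16.8 kcal/mol with the median added gives 13.9 kcal/mol, 0.9 kcal/mol from the 14.8 kcal/mol at ωB97M-V/def2-TZVP: outside that allowance; taken as it is, the barrier at M06-2X/def2-TZVP misses that at ωB97M-V/def2-TZVP by 2.0 kcal/mol; this step is one of the 56 steps counted.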